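What happens to the atoms of these two molecules when they react, and which bonds change?

Start with the groups in `C=C[C:3]#[N+:6][O-:9].c1coc([CH:2]=[O:5])n1>>C=C[C:3]1=[N:6][O:9][C@@H:2](c2ncco2)[O:5]1`. The molecule at the left end is a nitrile oxide: a vinyl group sits on C3, C3 is triply bonded to N6, and N6, with a formal plus charge, bears O9, with a formal minus charge. Its partner is an aldehyde: C2 carries one hydrogen, is doubly bonded to O5, and is joined to an oxazole ring through the ring carbon that stands between the ring oxygen and the ring nitrogen.

The step drawn here, read from left to right, is a 1,3-dipolar cycloaddition of a nitrile oxide to a carbonyl group.

Now follow the atoms. Two bonds form: C3-O5 links the nitrile oxide carbon to the aldehyde oxygen, and O9-C2 links the nitrile oxide oxygen to the aldehyde carbon. O5-C2 drops to a single bond. C3-N6 is triple in the reactant and double in the product. The formal charges on N6 and O9 are gone in the product, which holds a five-membered ring of C3, N6, O9, C2 and O5. C2, bonded there to both O5 and O9, is a stereocentre, drawn with one configuration.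

One level serves throughout, B3LYP-D3(BJ)/def2-SVP, and the energies are electronic; barriers are heights above the separated molecules; every structure stays as optimised in the gas phase; a solvent model changes the energy alone.

The barrier of this step is 7.8 kcal/mol in the gas phase, 10.4 kcal/mol in a conductor-like polarizable continuum model of acetonitrile: the change of medium shifts the barrier by +2.6 kcal/mol.

In the class as counted, 72 steps, the median of the shifts is +2.8 kcal/mol, and +2.3 kcal/mol to +3.5 kcal/mol is the span of eight in ten; this step is one of the counted; it lies within that span.

Should a further step of the class come up, add 2.8 kcal/mol to the value in the gas phase, and the result estimates that step's barrier in the conductor-like model of acetonitrile; the margin on that is 0.7 kcal/mol (so far does the span reach from its median); the margin is on the shift alone, not on how true the continuum model is.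

Worked through for this step, 7.8 kcal/mol plus 2.8 kcal/mol equals 10.6 kcal/mol; the calculation in the conductor-like model of acetonitrile gives 10.4 kcal/mol; the gap, 0.2 kcal/mol, lies inside the margin; the barrier in the gas phase, left as it is, lies 2.6 kcal/mol from the value computed in the conductor-like model of acetonitrile.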